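`CCC(=O)[N-:4][N+:5](C)=[CH2:3].CS[C:1]#[C:7]C>>CCC(=O)[N:4]1[N:5](C)[CH2:3][C:7](C)=[C:1]1SC`

`CCC(=O)[N-:4][N+:5](C)=[CH2:3].C[C:7]#[C:1]C(F)(F)F>>CCC(=O)[N:4]1[N:5](C)[CH2:3][C:7](C)=[C:1]1C(F)(F)F`

One class holds both reactions shown: taken from left to right as drawn, either one is a 1,3-dipolar cycloaddition of an azomethine imine to an alkyne.

Both reactions have the same azomethine imine on the left-hand side: a chain of C3, N5 and N4. C3 is a methylene end, double-bonded to N5. N5 carries a methyl group and a positive formal charge, and N4 carries a propanoyl group and a negative formal charge. Beside it stands an alkyne, with the triple bond C7-C1 and a methyl group on C7. The right-hand side of each reaction is one molecule, built on a five-membered ring of N4, N5, C3, C7 and C1. Two bonds form: C3-C7 joins the methylene end to the alkyne carbon that bears the methyl group, and N4-C1 closes the ring. C3-N5 drops to a single bond, C7-C1 is a double bond on the right-hand side, and N4 and N5 carry no formal charge there. The one changed group stands on C1. In the methylthio member, C1 bears the methylthio group, attached through sulfur; in the trifluoromethyl member, it bears the trifluoromethyl group, attached through carbon. On both sides of each reaction, this group stands directly on an atom whose bonds change: on the left-hand side on an alkyne carbon, on the right-hand side on the ring carbon bonded to N4 and double-bonded to C7.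

Either member's reaction energy is a difference between the separate, relaxed molecules of the two sides: right-hand side less left-hand side; the four reaction energies are computed at B3LYP-D3(BJ)/def2-SVP for the gas phase; two reaction energies within 1.0 kcal/mol of each other are too close to call; otherwise the more negative one is named as the lower; the structures of reactants and products were optimised once, at B3LYP-D3(BJ)/def2-SVP, and their harmonic frequencies come from that level too; the conditions behind a free energy are an ideal gas at 1 atm for each molecule, and 298.15 K; where two molecules become one, the free motion of two is traded for vibration in one, and the entropy so lost puts the reaction energy in free energy above the electronic one. The methylthio member has a reaction energy of -62.3 kcal/mol in electronic energy, the trifluoromethyl member one of -62.3 kcal/mol, one and the same value to the tenth: no lower member is named. Taken in free energy, the reaction energy is -42.3 kcal/mol in the methylthio member's case and -44.1 kcal/mol in the trifluoromethyl member's; the two differ by 1.8 kcal/mol, with the trifluoromethyl member the lower. The difference, the trifluoromethyl member's reaction energy less the methylthio member's, is itself a reaction energy: that of a formal exchange, the trifluoromethyl member's reaction run forwards and the methylthio member's run backwards. Between electronic energy and free energy the shifts in reaction energy are +20.0 kcal/mol for the methylthio member, +18.2 kcal/mol for the trifluoromethyl member; that takes the difference from 0.0 kcal/mol to -1.8 kcal/mol: a change of 1.8 kcal/mol. From 257 reactions of this class 263 pairs were formed and counted: one reaction energy shifts by 18.0 kcal/mol and a pair's difference by 0.5 kcal/mol (median sizes); in eight pairs out of ten the difference changes by 1.0 kcal/mol at most; for the 197 pairs that can be ranked in electronic energy, the ranking in free energy is the same in 194, reversed in none and too close to call in 3; this pair is one of the pairs counted for the class. For one more pair from the class, estimate the difference in free energy by the one in electronic energy; eight times out of ten the two lie within 1.0 kcal/mol; the lower member stays the lower in 194 of 197 pairs that can be ranked; a difference changes by 0.5 kcal/mol in the median, a reaction energy on its own shifts by 18.0 kcal/mol: at least twice as much; the accuracy of the harmonic treatment is not what these counts test. The rule, applied to this pair, misses by 1.8 kcal/mol, outside the 1.0 kcal/mol allowed; and a ranking is possible in free energy (the trifluoromethyl member lower) but not in electronic energy.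

How often such an estimate holds was counted on some computed cases of the class; for further cases it may hold less often.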